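Groups on the reacting atoms, as drawn in `CCC[C:2](COC)=[O+:4][BH3-:5]>>CCC[C@H:2](COC)[O:4][BH2:5]`: C2 carries an unbranched propyl chain and a methoxymethyl group, whose methoxy oxygen stands one carbon away from C2. C2 is double-bonded to O4, the former ketone oxygen, which bears a formal positive charge. O4 is bonded to B5, which bears a formal negative charge and three hydrogens, H5 among them. The reactant is a ketone with borane bound to its oxygen through B5.

In this step H5 moves from boron to carbon: the B5-H5 bond breaks, the H5-C2 bond forms, and C2-O4 drops to a single bond. What is new in the product is the hydrogen on C2, which is now a stereocentre, drawn with one configuration. O4 and B5 carry no formal charge there, and B5 bears two hydrogens.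

A card (the numbers of one class's reactions, counted together) of this reaction's class rests on 33 reactions that we have computed ourselves; each is, as drawn, a hydride shift from boron to carbon in the Lewis adduct of a borane and a carbonyl compound; all of them start from the adduct of an aldehyde whose formyl group stands on a saturated carbon or an aromatic ring, or a ketone, and borane or dimethylborane, and have their barrier counted from that adduct, not from the free reactants. Measured from the minimum at the reactant end of the path, every barrier here is an electronic energy at ωB97M-V/def2-TZVP//B3LYP-D3(BJ)/def2-SVP in the gas phase. From 10.3 kcal/mol to 14.2 kcal/mol run the middle eight tenths of the card's barriers; the median of all is 13.2 kcal/mol. Estimating each member by the median of all the others gives a mean absolute error of 1.3 kcal/mol, and 82% of the members come out within two kcal/mol. For this reaction the estimate, the median of the other members, is 13.0 kcal/mol. Computed, this reaction's barrier comes to 13.6 kcal/mol. Against the card's middle eight tenths this barrier lies inside the span. At 0.6 kcal/mol too low, the estimate's miss is smaller than the card's mean error of 1.3 kcal/mol. At the saddle point, H5-C2 measures 1.92 Å to 2.11 Å in eight of ten of the card's reactions, 1.98 Å by the card's estimate and 2.12 Å in the calculation; B5-H5 measures 1.24 Å to 1.26 Å in eight of ten of the card's reactions, 1.25 Å by the card's estimate and 1.24 Å in the calculation.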